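Note to self, the step as drawn: `CC(C)/[CH:6]=[S+:2]/[O-:5].COC(=O)CC[C:4]#[CH:9]>>COC(=O)CC[C:4]1=[CH:9][O:5][S:2][C@@H:6]1C(C)C`. In the left-hand molecule, C6 carries an isopropyl group and one hydrogen, and it is double-bonded to S2. S2 has a formal plus charge and bears nothing beyond C6 and O5. O5 is a terminal oxygen with a formal minus charge, joined to S2 by a single bond. In the other molecule, C9 is the terminal alkyne carbon and carries one hydrogen. C4, the inner alkyne carbon, carries a chain with two methylene groups between it and the carbonyl carbon of a methyl ester. As drawn, from left to right, this step is a 1,3-dipolar cycloaddition of a sulfine (a thiocarbonyl oxide) to an alkyne. The two ends of the sulfine unit are C6 and O5, and the drawing pairs them with the alkyne carbons in one particular way: C6 with the inner carbon C4, O5 with the terminal carbon C9. Two bonds form in this step, C6-C4 and O5-C9. C6-S2 drops to a single bond. C4-C9, a triple bond on the left of the drawing, is a double bond on the right. Nothing is lost from either molecule: the isopropyl group, the ester chain and the hydrogens on C6 and C9 all stay in place. At the saddle point the reacting atoms C6, C4, C9, O5 and S2 form a ring of five atoms. New in the product is a neutral five-membered ring of three carbons, one sulfur and one oxygen, with the formal charges gone. C4 now bears the ester chain and C6, C9 bears its hydrogen and O5, and C6, bonded to S2, C4, the isopropyl group and hydrogen, is a stereocentre with its configuration drawn. Electronic energies in the gas phase, barriers from the separated molecules; both levels on geometries from B3LYP-D3(BJ)/def2-SVP. At B3LYP-D3(BJ)/def2-SVP this step's barrier is 12.2 kcal/mol, at B3LYP-D3(BJ)/def2-TZVP 20.6 kcal/mol: a move by +8.4 kcal/mol. In its class, 511 steps computed alike, the same change comes to +8.2 kcal/mol in the median and to between +6.9 kcal/mol and +9.8 kcal/mol in eight of ten: this step lies inside that span. Add the class's median to a barrier at B3LYP-D3(BJ)/def2-SVP: in eight of ten or more of these steps the sum lay within 1.6 kcal/mol of the barrier at B3LYP-D3(BJ)/def2-TZVP; on a next step of the class allow for as much. Tried on this step: 20.4 kcal/mol expected, 20.6 kcal/mol found at B3LYP-D3(BJ)/def2-TZVP: off by 0.2 kcal/mol, inside the allowance.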